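What could the forecaster see? It saw the structures, the bonds that change, the level of theory and the medium. The calculation's numbers stayed hidden from it.

What does the drawing hold? The step runs `FC(F)(F)[C:1]([CH:8]=[CH2:3])=[CH2:5].c1cncc(C[CH:4]=[O:7])c1>>FC(F)(F)[C:1]1=[CH:8][CH2:3][O:7][C@H:4](Cc2cccnc2)[CH2:5]1`. The step drawn here, read from left to right, is a hetero-Diels-Alder reaction of a diene with a heterodienophile. Partner A is `[CH2:3]=[CH:8][C:1](=[CH2:5])C(F)(F)F`, which bears C1, C3, C5 and C8, and partner B is `[O:7]=[CH:4]Cc1cccnc1`, which bears C4 and O7. Partner A carries the trifluoromethyl group on C1, and C3 and C5 are its two methylene ends. Partner B is an aldehyde: C4 is double-bonded to O7, and a methylene links C4 to a pyridine ring. Two bonds form, C5-C4 and C3-O7. C1-C8 rises to a double bond, while C5-C1, C8-C3 and C4-O7 each drop to a single bond. The product is a six-membered ring that holds O7.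

How high should the climb be? The forecaster reasoned that the trifluoromethyl group on C1 would weaken the diene as a donor toward the carbonyl. The aldehyde should also be a demanding partner with no acid or metal to polarize its carbonyl. The forecaster concluded that both points should push the barrier up.

How long should the two forming bonds be at the transition state? The forecaster expected the polarization of the carbonyl to decide this. It reasoned that C4 would be the electrophilic site with the larger acceptor orbital coefficient. It thought that oxygen would be a poor acceptor. The forecaster expected C3-O7 to stay longer than C5-C4 at the transition state.

What look should the transition state have? The forecaster judged that one advanced bond and one open bond would make the transition state central.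

Now for the energies. What follows is electronic energy at ωB97M-V/def2-TZVP on geometries from B3LYP-D3(BJ)/def2-SVP in the gas phase, with each barrier counted from the separated molecules, wherever nothing else is named. For the step as a whole, the calculation gives a reaction energy of -32.0 kcal/mol at ωB97M-V/def2-TZVP//B3LYP-D3(BJ)/def2-SVP in the gas phase, in electronic energy, between the separate, relaxed molecules of the two sides. The climb itself comes out as a 23.7 kcal/mol barrier at ωB97M-V/def2-TZVP//B3LYP-D3(BJ)/def2-SVP in the gas phase, in electronic energy, above the separated molecules. The blind forecast of 27.0 kcal/mol for the barrier in electronic energy above the separated molecules at ωB97M-V/def2-TZVP//B3LYP-D3(BJ)/def2-SVP in the gas phase proved 3.3 kcal/mol too high.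

What are the distances at the saddle point? The optimised structure has C5-C4 at 2.06 Å at the transition state. The forecast of 2.05 Å for C5-C4 proved 0.01 Å too short, which counts as a hit. On the oxygen side, the same structure has C3-O7 at 2.04 Å. The forecast of 2.30 Å for C3-O7 proved 0.26 Å too long. The two new bonds finish with C5-C4 at 1.53 Å at the product end of the path and C3-O7 at 1.41 Å.

Does charge pass between the two molecules on the way up? The bond orders are of Wiberg's kind, in the IAO basis and the charges are IAO charges, at B3LYP-D3(BJ)/def2-SVP. Partner A has given up 0.17 e of charge at the transition state, and partner B has taken up 0.17 e of charge at the transition state. Within partner A, the methylene end C3 goes from a charge of -0.25 e on C3 at the reactant end of the path to a charge of -0.12 e on C3 at the transition state. The other methylene end goes from a charge of -0.26 e on C5 at the reactant end of the path to a charge of -0.29 e on C5 at the transition state.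

What has become of the double bonds of the drawing at the saddle point? Those of the diene part appear as a C5-C1 bond order of 1.40 and a C8-C3 bond order of 1.47, and the central link has a C1-C8 bond order of 1.38. The carbonyl of partner B shows a C4-O7 bond order of 1.45.

How many stages does the path have? Along the path the bonds change in one stage.

How far have the forming bonds come, and where does the saddle point stand? The bond order of C3-O7 at the transition state, 0.35, is smaller than that of C5-C4, 0.45. C5-C4 stands at 46% of its change in bond order at the transition state, and C3-O7 stands at 36% of its change in bond order. The two forming bonds have made 41% of their change in bond order on average, and the structure has a synchronicity of 0.88 at the transition state. The blind forecast that the transition state would be central holds: this is a central transition state.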